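The step to look at is `C/[CH:3]=[CH:9]/[CH:7]=[CH2:5].O=C(C1CC1)[CH:1]=[CH2:4]>>C[C@H:3]1[CH:9]=[CH:7][CH2:5][CH2:4][C@@H:1]1C(=O)C1CC1`. On the left, `[CH2:5]=[CH:7]/[CH:9]=[CH:3]/C` carries a methyl group on C3, one end of its four-carbon chain, while C5 at the other end is a bare methylene. In `[CH2:4]=[CH:1]C(=O)C1CC1`, C1 carries the carbonyl group, which in turn holds a cyclopropyl ring, and C4 is a bare methylene. C5-C4 and C3-C1 are the two new bonds, so a six-membered ring closes, with the methyl group and the cyclopropyl ketone side chain on the neighbouring ring carbons C3 and C1. C7-C9 rises to a double bond, and C5-C7, C9-C3 and C4-C1 each drop to a single bond.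

The step drawn here, read from left to right, is a Diels-Alder reaction.

The saddle point and the minima on both sides were optimised at B3LYP-D3(BJ)/def2-SVP, and at the saddle point the reacting atoms form a ring of six atoms, in the exo form, with the ketone's carbonyl group s-cis to the reacting C4-C1 double bond. Every other level here is a single point on those structures. How high is the barrier for this pair? What is the reaction energy? And what do both read at each other level?

Unless something else is named, an energy here is an electronic energy at B3LYP-D3(BJ)/def2-SVP in the gas phase and a barrier is counted from the separated molecules. For this pair the calculation gives a barrier that comes to 8.2 kcal/mol above the separated molecules, in electronic energy at B3LYP-D3(BJ)/def2-SVP in the gas phase. The step as a whole comes with a -43.8 kcal/mol reaction energy between the separate, relaxed molecules of the two sides, in electronic energy at B3LYP-D3(BJ)/def2-SVP in the gas phase.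

The first single point swaps the basis set alone and brings a barrier that comes to 11.7 kcal/mol above the separated molecules, in electronic energy at B3LYP-D3(BJ)/def2-TZVP//B3LYP-D3(BJ)/def2-SVP in the gas phase. Beside it stands a -36.6 kcal/mol reaction energy between the separate, relaxed molecules of the two sides, in electronic energy at B3LYP-D3(BJ)/def2-TZVP//B3LYP-D3(BJ)/def2-SVP in the gas phase. From B3LYP-D3(BJ)/def2-SVP to B3LYP-D3(BJ)/def2-TZVP//B3LYP-D3(BJ)/def2-SVP the barrier, counted from the separated molecules, rises by 3.5 kcal/mol; both barriers are in electronic energy in the gas phase.

Now for the older pairing of this functional name with a Pople basis set, which yields a barrier that comes to 17.8 kcal/mol above the separated molecules, in electronic energy at B3LYP/6-31G(d)//B3LYP-D3(BJ)/def2-SVP in the gas phase. The two sides of the step are separated there by a -34.9 kcal/mol reaction energy between the separate, relaxed molecules of the two sides, in electronic energy at B3LYP/6-31G(d)//B3LYP-D3(BJ)/def2-SVP in the gas phase. From B3LYP-D3(BJ)/def2-SVP to B3LYP/6-31G(d)//B3LYP-D3(BJ)/def2-SVP the barrier, counted from the separated molecules, rises by 9.6 kcal/mol; both barriers are in electronic energy in the gas phase.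

A second functional on the starting basis set comes next, with a barrier that comes to 6.2 kcal/mol above the separated molecules, in electronic energy at PBE0-D3(BJ)/def2-SVP//B3LYP-D3(BJ)/def2-SVP in the gas phase. Its figure for the whole step is a -53.9 kcal/mol reaction energy between the separate, relaxed molecules of the two sides, in electronic energy at PBE0-D3(BJ)/def2-SVP//B3LYP-D3(BJ)/def2-SVP in the gas phase. From B3LYP-D3(BJ)/def2-SVP to PBE0-D3(BJ)/def2-SVP//B3LYP-D3(BJ)/def2-SVP the barrier, counted from the separated molecules, falls by 2.0 kcal/mol; both barriers are in electronic energy in the gas phase.

That same second functional on the basis set of the first single point gives a barrier that comes to 8.6 kcal/mol above the separated molecules, in electronic energy at PBE0-D3(BJ)/def2-TZVP//B3LYP-D3(BJ)/def2-SVP in the gas phase. For the whole step it has a -48.3 kcal/mol reaction energy between the separate, relaxed molecules of the two sides, in electronic energy at PBE0-D3(BJ)/def2-TZVP//B3LYP-D3(BJ)/def2-SVP in the gas phase. From B3LYP-D3(BJ)/def2-SVP to PBE0-D3(BJ)/def2-TZVP//B3LYP-D3(BJ)/def2-SVP the barrier, counted from the separated molecules, moves by 0.4 kcal/mol: the two values count as about the same; both barriers are in electronic energy in the gas phase.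

The final level has a functional and a basis set of its own, and with it the calculation arrives at a barrier that comes to 13.6 kcal/mol above the separated molecules, in electronic energy at ωB97X-D/6-311+G(d,p)//B3LYP-D3(BJ)/def2-SVP in the gas phase. The whole step there carries a -46.8 kcal/mol reaction energy between the separate, relaxed molecules of the two sides, in electronic energy at ωB97X-D/6-311+G(d,p)//B3LYP-D3(BJ)/def2-SVP in the gas phase. From B3LYP-D3(BJ)/def2-SVP to ωB97X-D/6-311+G(d,p)//B3LYP-D3(BJ)/def2-SVP the barrier, counted from the separated molecules, rises by 5.4 kcal/mol; both barriers are in electronic energy in the gas phase.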